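`O=C1CC[C@](CCN2C[CH:7]([N:2]3[CH2:3][CH2:1][CH:6]([NH2:4])[CH2:8][CH2:5]3)C2)(c2ccc(Cl)c(Cl)c2)CN1CC1CC1`

The molecule holds a lactam ring, a piperidine, an azetidine, a cyclopropane and a dichlorophenyl ring. The lactam nitrogen carries a cyclopropylmethyl group, and the quaternary lactam carbon carries the dichlorophenyl ring and an ethylene chain that ends at the azetidine nitrogen. The azetidine carbon C7 is bonded to N2 of the piperidine, and the primary amine N4 is bonded to C6, across the ring from N2.

`O=C1CC[C@](CCN2C[CH:7]([N:2]3[CH2:3][CH2:1][CH:6]([NH2:4])[CH2:8][CH2:5]3)C2)(c2ccc(Cl)c(Cl)c2)CN1CC1CC1`

The part that moves is the piperidine, read round as C1-C3-N2-C5-C8-C6 and closed by the bond from C6 back to C1. No bond forms or breaks: this is a piperidine ring passing out of its chair. The chair is the one in which C7 on N2 is axial and N4 on C6 is axial. Both geometries and energies stem from a neural network potential named OrbMol v2. A chair with an axial group need not be the lower of the ring's two chairs.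

The forecaster read the start as an unusually strained chair, with the branched azetidine carbon C7 on N2 and the primary amine N4 on C6 both axial. These groups lay on opposite faces, so each was taken to press only against the axial hydrogens of its own face, with C7 suffering most and N4 adding a smaller penalty. The forecaster then began from an ordinary saturated ring of this kind and reasoned that the twist let both substituents swing towards pseudo-equatorial positions, recovering much of that strain and leaving the twist-boat only moderately uphill. A weak contact between an amine hydrogen on N4 and the lone pair on N2 across the ring seemed a possible small bonus in the gas phase. The barrier was placed at a half-chair-like passage with several ring bonds near eclipsing, and it was judged to sit below that of a carbocycle, since torsions about the bonds to N2 were softer and N2 could flatten a little. The strained start was also thought to help, as the axial strain was only partly released at the transition state. The dichlorophenyl and lactam portion was left as a spectator.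

A chair stands at the start and a twist-boat at the end. The lactam ring, the cyclopropane and the dichlorophenyl ring lie beyond the azetidine, at the far end of the chain from the piperidine. In the chair the total pucker of the ring is 0.54 Å, at the transition state 0.53 Å, in the twist-boat 0.73 Å. The angle sum at N2 is about 335° in the chair, 334° in the transition state and about 340° in the twist-boat. Barriers count from the starting minimum, in gas-phase electronic energy. The step passes over a barrier of 10.0 kcal/mol. The barrier belongs to a single initial conformer. For the barrier the forecast was 8.0 kcal/mol, 2.0 kcal/mol too low. The potential mimics ωB97M-V in def2-TZVPD. The step ends 4.8 kcal/mol above its start. The twist-boat is held by a return barrier of 5.2 kcal/mol. The guess for end minus start, 2.5 kcal/mol, lay 2.3 kcal/mol too low. This is the first leg of a ring inversion; the way on to the other chair was not computed.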